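Which groups sit at the reacting atoms in `CN(C)C(=O)[C:1](/[CH:8]=[N:7]/C)=[N+:3]=[N-:6]>>CN(C)C(=O)[c:1]1[cH:8][n:7](C)[n:6][n:3]1`? N7 carries a methyl group, C8 carries one hydrogen, and C1 carries the dimethylamide group through its carbonyl carbon.

The step drawn here, read from left to right, is a ring closure of an alpha-diazoimine to a 1,2,3-triazole.

What is the molecule on the left? The reactant `CN(C)C(=O)[C:1](/[CH:8]=[N:7]/C)=[N+:3]=[N-:6]` is an open chain. Its imine double bond N7-C8 is attached through C8 to C1, and C1 is the carbon of a diazo group, with N3 as the inner nitrogen and N6 as the terminal one. N3 bears a formal positive charge and N6 a formal negative charge.

What is the molecule on the right? The product `CN(C)C(=O)[c:1]1[cH:8][n:7](C)[n:6][n:3]1` is a five-membered ring with the dimethylamide group as its substituent on carbon. Its ring runs C1, C8, N7, N6, N3, and the drawing gives it no formal charges.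

Which bond is new, and which is gone? N7-N6 forms and closes the ring, joining the imine nitrogen to the terminal diazo nitrogen. The drawing shows no bond breaking.

What happens to the bonds next to the new one? In the Kekulé form of the ring, N7-C8 drops to a single bond. C8-C1 rises to a double bond, and C1-N3 drops to a single bond.

Each reaction energy is the difference between the reactant and the product, each at its lowest located minimum: what the product side has, less what the reactant side has; the geometries, the harmonic frequencies and the energies all come from one level, B3LYP-D3(BJ)/def2-SVP in the gas phase; throughout this class one molecule becomes another; each species counts as an ideal gas at 1 atm, 298.15 K.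

In electronic energy the reaction energy is -23.4 kcal/mol, in free energy -21.0 kcal/mol: this step's correction comes to +2.4 kcal/mol.

+0.9 kcal/mol is the entropy term by itself: with the count of molecules unchanged, translation carries over and rotation nearly so; zero-point energy and thermal enthalpy make up the other +1.5 kcal/mol of the correction.

Over 14,077 computed steps of every class in which one molecule becomes another (up to 26 non-hydrogen atoms), the middle one of the corrections is 0.0 kcal/mol; four in five stay between -1.7 kcal/mol and +2.8 kcal/mol; without a class to go by, the estimate is the electronic reaction energy itself, give or take 2.8 kcal/mol.

Set apart as this class, 92 counted steps show a median correction of +3.1 kcal/mol, with +2.3 kcal/mol to +3.7 kcal/mol for four in five; this step's own correction lies inside that range.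

With the class known, add 3.1 kcal/mol to a further step's electronic reaction energy to get the one in free energy, with a margin of 0.8 kcal/mol, as far as that range reaches from the median; neither margin says how accurate a reaction energy is at this level: each measures the spread of the correction.

On this step the coarser rule adds nothing: -23.4 kcal/mol against -21.0 kcal/mol computed, 2.4 kcal/mol apart, inside the coarser rule's margin of 2.8 kcal/mol.

The class's rule yields -23.4 kcal/mol plus 3.1 kcal/mol, that is -20.3 kcal/mol, and leaves 0.7 kcal/mol to the computed -21.0 kcal/mol: inside the class's margin of 0.8 kcal/mol; on this step the class's rule is the closer of the two.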